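What sits on and beside the reacting atoms of this step, `CS[C:4]1=[C:8](C)[C@@H:2]2[O:10][C:1](=O)[C@@:3]1(F)[CH:5]=[CH:11]2>>O=[C:1]=[O:10].CS[c:4]1[c:3](F)[cH:5][cH:11][cH:2][c:8]1C`? In the reactant, C3 carries a fluorine atom and C2 a hydrogen atom. C1 carries the carbonyl oxygen, and O10 links C1 to C2. Beside C3 stands C4, which carries a methylthio group; beside C2 stands C8, which carries a methyl group. The other neighbours of C3 and C2 are C5 and C11, and each of these carries one hydrogen atom. Read along the chain C3, C4, C8, the fluorine atom, the methylthio group and the methyl group stand on three adjacent carbon atoms.

The step drawn here, read from left to right, is a retro-Diels-Alder loss of carbon dioxide from the bicyclic adduct of a 2-pyrone and an alkyne.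

How is the reactant `CS[C:4]1=[C:8](C)[C@H:2]2[CH:11]=[CH:5][C@:3]1(F)[C:1](=O)[O:10]2` built? C2 and C3 are its bridgeheads, and three bridges join them. One runs through C8 and C4, which share a double bond. One runs through C11 and C5, which also share a double bond. The third runs through O10 and C1 and is the ester bridge. Each pair of bridges closes a ring of six atoms, so the drawing holds three such rings.

Which bonds break? Two do: C3-C1 and C2-O10. These are the bonds that tie the ester bridge to the bridgeheads, and they break in the same step. No new bond between separate atoms appears in the drawing. The atoms C1 and O10 stay joined, C1 keeps its carbonyl oxygen, and O10-C1 rises to a double bond. The bridge thus leaves as carbon dioxide, `O=C=O`.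

What becomes of the carbon ring? The atoms C2, C8, C4, C3, C5 and C11 stay in one ring and make up the benzene ring of `CS[c:4]1[c:8](C)[cH:2][cH:11][cH:5][c:3]1F`. The bonds C3-C5, C3-C4, C11-C2 and C2-C8, drawn single in the reactant, gain double-bond character. C5-C11 and C4-C8, drawn double in the reactant, become bonds of the same benzene ring. Every substituent stays on its atom: fluorine on C3, the methylthio group on C4, the methyl group on C8, and hydrogen on C2, C5 and C11.

Energies are electronic, at B3LYP-D3(BJ)/def2-SVP in the gas phase, counted from the minimum at the reactant end of the path; how far a bond has come means the share made of its change in Wiberg bond order between the path's two ends. The step has a barrier of 14.0 kcal/mol and a reaction energy of -52.8 kcal/mol. The saddle point in numbers: C3-C1 1.75 Å (bond order 0.63) and C2-O10 1.92 Å (bond order 0.45).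

There the two breaking bonds have come 38% of their way on the mean; in its class, 372 steps computed alike, the median is 39% and eight of ten lie between 36% and 41%: this step lies inside that span. Up to a reaction energy of -53.4 kcal/mol, their median, these steps make up the more downhill half, with saddle points at a median of 39%; the other half at 39%: within a point of each other: in this class the two halves do not part; this step is of the less downhill half. Three classes, computed alike and ordered by their median reaction energies, each with that median and, behind it, the median of how far the bonds have come at its saddle points: this step's own class, 372 steps: -53.4 kcal/mol, 39%; 168 steps of the kind a [3,3]-sigmatropic rearrangement of an allylic cyanate or thiocyanate to an isocyanate or isothiocyanate: -29.7 kcal/mol, 38%; 171 steps of the kind a 1,3-shift of a silyl group from carbon to oxygen: -7.8 kcal/mol, 54%.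

Of every 100 steps of this step's class 0 have the bond in C3-C1's place further along at the saddle point, 83 the one in C2-O10's place, and in 17 the two are level or no call can be made; in this step C2-O10 is the further along. A next step of this step's class has 3 points to allow for around the class's median: eight of ten or more of its steps keep within that.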